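What does the drawing put on the reacting atoms in `N(C1C(=O)c2c(C(C=1)=O)cccn2)Cc1ccc(cc1)/[CH:5]=[CH:2]/C(=O)OC.[cH:8]1[cH:1][cH:4]o[cH:7]1>>C1=C(NCc2ccc([C@@H:5]3[C@H:2]([C@H:4]4[CH:1]=[CH:8][C@@H:7]3O4)C(OC)=O)cc2)C(=O)c2c(C1=O)cccn2`? C2 carries the methyl ester group and one hydrogen. C5 carries one hydrogen and a benzene ring, and the para position of that ring bears a methylene group linked through nitrogen to a fused ring system with two carbonyl groups. In the furan, C7 and C4 are each bonded to the ring oxygen, while C8 and C1 stand between them, and each of these four carbons bears one hydrogen.

Which bonds have to change? C5-C7 and C2-C4 form as new bonds. C2-C5 becomes a single bond, C7-C8 and C1-C4 drop to single bonds, and C8-C1 rises to a double bond. In the product the ring oxygen bridges C7 and C4.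

Read left to right, the step is a Diels-Alder reaction. Behind both energies and geometries stands OrbMol v2, a neural network potential. The potential aims to copy ωB97M-V/def2-TZVPD. A small network taught on related steps at the potential's target DFT level corrected geometries and energies alike.

The drawing gives no distances, and the groups on C2 and C5 are unlike. A sceptic therefore asks what has to be measured. Do C5-C7, at the aryl-bearing carbon, and C2-C4, at the ester-bearing carbon, have the same length at the transition state? C5-C7 at the saddle, 2.05 Å, is shorter than C2-C4, 2.14 Å. For scale, the finished ring has a C5-C7 length of 1.57 Å at the product end and C2-C4 at 1.56 Å at the end of the path.

A distance does not count electrons shared, and a second measure is needed. For what follows, GFN2-xTB supplied both the charges and the Wiberg bond orders. What do the new contacts show? The saddle point has a C5-C7 bond order of 0.41 in the transition structure and a C2-C4 bond order of 0.35. What of the bonds already present in the reactants? In the substrate's alkene the saddle point has a C2-C5 bond order of 1.37 at the saddle point. The furan ring there shows a C7-C8 bond order of 1.28, a C8-C1 bond order of 1.57 and a C1-C4 bond order of 1.29.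

Does charge pass between the partners, and in which direction? The furan has given up electron density at the transition state, and the substrate has taken up electron density at the saddle point.

None of this has given a height, and that is the next thing to ask for. How much energy does this step demand? Here, the scale is gas-phase electronic energy, from the complex of the two partners. The calculation finds an activation barrier of 25.8 kcal/mol. The barrier starts from one conformer and arrangement of the partners, and a lower one may exist.

And what of the product side? For the whole step there is a -4.2 kcal/mol reaction energy, between the path's two minima. The carbonyl group on the alkene lies under the diene (endo), and the other approach is not told here.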